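`C[N:6]=[N+:7]=[N-:9].C[C:8]#[C:4]C(F)F`

Student: Can you walk me through what happens when this azide meets this alkyne, bond by bond?

Tutor: Gladly, and we begin with the two bonds that have to be made, N6-C8 and N9-C4, in `C[N:6]=[N+:7]=[N-:9].C[C:8]#[C:4]C(F)F>>C[n:6]1[n:7][n:9][c:4](C(F)F)[c:8]1C`. The links already in place all stay: N6 remains joined to N7, N7 remains joined to N9, and C8 remains joined to C4.

As drawn, from left to right, this step is a 1,3-dipolar cycloaddition of an azide to an alkyne.

Let us read the left side with care. In the azide the chain runs N6, N7, N9, with a methyl group on N6, a formal plus charge on N7 and a formal minus charge on N9. In the alkyne, C8 and C4 share a triple bond; C8 carries a methyl group and C4 carries a difluoromethyl group.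

Now the right side. The two ends of the azide chain have each found a partner: N6 is bonded to C8, and N9 is bonded to C4. That closes a ring of five atoms, running N6, N7, N9, C4, C8 and back to N6. N7, the middle atom of the old chain, gains no new partner. The formal charges of the azide are gone from the drawing. N6 and C8, each with its methyl group, are ring neighbours, and C4, with its difluoromethyl group, is the ring neighbour of N9.

Those are the structures, and we can walk the path from the reactant end. Two conventions come with the way. By bond order is meant the Wiberg bond order in the IAO basis, by charge the IAO charge. The setting, unless another is named: electronic energy, B3LYP-D3(BJ)/def2-SVP, the gas phase, with a barrier measured from the complex of the two partners.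

Watch the pairs N6 with C8 and N9 with C4: at 25% of the stretch of the path in which the bonds change, the electronic energy at B3LYP-D3(BJ)/def2-SVP in the gas phase is 20.5 kcal/mol above the complex of the two partners, with N6-C8 at 2.28 Å (bond order 0.20), N9-C4 at 2.22 Å (0.23).

Where does the transition state lie? The transition state is reached at 30% of the stretch of the path in which the bonds change.

How high does that saddle point stand? The calculation gives a barrier of 20.8 kcal/mol above the complex of the two partners, in electronic energy at B3LYP-D3(BJ)/def2-SVP in the gas phase. Beside it belongs a barrier of 23.9 kcal/mol above the complex of the two partners, in electronic energy at ωB97M-V/def2-TZVP//B3LYP-D3(BJ)/def2-SVP in the gas phase.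

And how should we class that position on the way? Early or late is judged here by the bond orders: on average the two forming bonds have come 21% of their way at the transition state (early under 40%, late over 60%), which makes it early; the place on the way, in per cent of the stretch, is a second measure.

Along the path the bonds change in one stage.

Turn again to N6-C8 and N9-C4 beyond the transition state: at 77% of the stretch of the path in which the bonds change, the electronic energy at B3LYP-D3(BJ)/def2-SVP in the gas phase is 18.6 kcal/mol below the complex of the two partners, with N6-C8 at 1.73 Å (bond order 0.90), N9-C4 at 1.58 Å (1.02).

Note that the point at 77% of that stretch is not the path's end: its energy stands 52.5 kcal/mol above the minimum at the product end of the path. The step as drawn has a reaction energy that comes to -71.1 kcal/mol between the minima at the two ends of the path, in electronic energy at B3LYP-D3(BJ)/def2-SVP in the gas phase.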